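What exactly do we mean by "the barrier" of this step, when one saddle point seems to come with several numbers?

Start with the drawing, before any energy: `C[C:6](=O)[C@@:3]1(C)[CH:5]=[CH:4][C:8](c2ccccc2F)=[CH:2]1>>C[C:6](=O)[C@@H:5]1[C:3](C)=[CH:2][C:8](c2ccccc2F)=[CH:4]1`. The left-hand molecule holds a five-membered carbon ring. In that ring, C3 carries a methyl group and an acetyl group, whose carbonyl carbon is C6. The ring neighbours of C3 are C5 and C2, each with one hydrogen. C8, bonded to both C2 and C4, carries the fluorophenyl group. On the right, C5 holds the acetyl group and a hydrogen, and C3 keeps its methyl group. At the acetyl group, C6-C3 breaks and C6-C5 forms. Around the ring, C3-C2 rises to a double bond and C4-C8 rises to a double bond, while C5-C4 drops to a single bond and C8-C2 drops to a single bond.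

The step drawn here, read from left to right, is a [1,5]-sigmatropic shift of an acyl group around a cyclopentadiene ring.

Three questions stand open. How high is the saddle point above the reactant? How far does that figure move when the energy is worked out by another method on the same geometries? And where does the step end?

A barrier needs a convention before it means anything. Here, unless something else is named, an energy here is an electronic energy at ωB97M-V/def2-TZVP on geometries from B3LYP-D3(BJ)/def2-SVP in the gas phase, and a barrier is counted from the reactant at its lowest located minimum. For this saddle point, the calculation finds a barrier of 21.7 kcal/mol in electronic energy above the reactant at its lowest located minimum at ωB97M-V/def2-TZVP//B3LYP-D3(BJ)/def2-SVP in the gas phase.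

Now hold the geometries still and change only the method behind the energy. Set side by side, the barrier in electronic energy above the reactant at its lowest located minimum in the gas phase, always with the saddle point and the minima on both sides as optimised at B3LYP-D3(BJ)/def2-SVP, comes to 19.1 kcal/mol at B3LYP-D3(BJ)/def2-SVP, 19.1 kcal/mol at B3LYP/6-31G(d), 21.5 kcal/mol at ωB97X-D/6-311+G(d,p) and 21.7 kcal/mol at ωB97M-V/def2-TZVP.

Each of these can also be read against the figure from the method that produced the geometries. Going from B3LYP-D3(BJ)/def2-SVP to B3LYP/6-31G(d)//B3LYP-D3(BJ)/def2-SVP, in electronic energy in the gas phase, moves the barrier, counted from the reactant at its lowest located minimum, by 0.0 kcal/mol, which counts as about the same. In the second comparison, going from B3LYP-D3(BJ)/def2-SVP to ωB97X-D/6-311+G(d,p)//B3LYP-D3(BJ)/def2-SVP, in electronic energy in the gas phase, raises the barrier, counted from the reactant at its lowest located minimum, by 2.4 kcal/mol.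

That leaves the question of where the step leads. The step has a reaction energy in electronic energy between the minima at the two ends of the path at B3LYP-D3(BJ)/def2-SVP in the gas phase that comes to -3.2 kcal/mol. It also has a reaction energy in electronic energy between the minima at the two ends of the path at ωB97M-V/def2-TZVP//B3LYP-D3(BJ)/def2-SVP in the gas phase that comes to -2.2 kcal/mol.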